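We begin with the bonds to be made and broken in `C([CH:7]=[CH2:1])Oc1c(NC(c2c(Cl)cccc2F)=O)ccc(Oc2cc(cc(c2)C(F)(F)F)C(F)(F)F)[c:4]1>>c12[c:4]([CH2:1][CH:7]CO1)c(Oc1cc(C(F)(F)F)cc(c1)C(F)(F)F)ccc2NC(c1c(cccc1F)Cl)=O`. C1-C4 forms, and C1-C7 falls to a single bond. The change drawn is an attack of an aryl radical on an allyl group that makes a six-membered ring.

What sits around the reacting atoms? C4 is the ring carbon that carries the open valence. One of its neighbours in the ring bears the aryloxy group with its two trifluoromethyl groups. The other bears the ether oxygen of the allyl chain, and the next ring carbon along carries the amide nitrogen. From that ether oxygen, a methylene group leads to C7, and C1 is the terminal alkene carbon. In the product, C1 is bonded to C4, and the open valence sits on C7.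

Now the questions for the board. How far apart are C1 and C4 at the saddle point? And what does C1-C7 look like there? The saddle point has C1-C4 of length 2.35 Å at the saddle and a C1-C7 distance of 1.34 Å at the saddle point. For comparison, the reactant has C1-C7 of length 1.32 Å in the path's first minimum. In the product, we read a C1-C4 distance of 1.51 Å at the path's end and a C1-C7 distance of 1.48 Å at the product end of the path.

What is the barrier, then, and where does the step come out? Both geometries and energies stem from OrbMol v2, a neural network potential. For the numbers on the board, the scale is gas-phase free energy (low modes treated after Grimme, at 298 K and 1 atm), from the minimum at the start of the path. The calculation gives this closure a barrier of 4.6 kcal/mol. On the far side of it we write down a -39.8 kcal/mol reaction energy, between the two end minima. One initial conformer stands behind the barrier. The potential imitates ωB97M-V/def2-TZVPD.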